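The question: in the step `[CH:3]#[N+:4][NH-:1].COC(=O)[C:6](NC(C)=O)=[CH2:2]>>COC(=O)[C@:6]1(NC(C)=O)[NH:1][N:4]=[CH:3][CH2:2]1`, which bonds change between which atoms, and what barrier does the calculation give for it?

The step drawn here, read from left to right, is a 1,3-dipolar cycloaddition of a nitrile imine to an alkene.

In the nitrile imine `[CH:3]#[N+:4][NH-:1]`, C3 carries one hydrogen and a triple bond to N4. N4 stands between C3 and N1, bears no hydrogen and carries the formal positive charge. N1, at the other end of the chain, carries one hydrogen and the formal negative charge. In the alkene `[CH2:2]=[C:6](NC(C)=O)C(=O)OC`, C2 is a methylene end with two hydrogens. C6, the other alkene carbon, bears no hydrogen and holds two groups: a methyl ester group, attached through its carbonyl carbon, and an acetylamino group, attached through its nitrogen.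

Two bonds form. C3-C2 joins the carbon end of the nitrile imine to the methylene end of the alkene, and N1-C6 joins the nitrogen end of the nitrile imine to the substituted alkene carbon. C3-N4 drops from a triple to a double bond, and C2-C6 drops to a single bond. N4-N1 is drawn as a single bond on both sides.

The product `COC(=O)[C@@:6]1(NC(C)=O)[CH2:2][CH:3]=[N:4][NH:1]1` holds a new five-membered ring and no formal charges. C3 keeps its hydrogen and N1 keeps its hydrogen, C2 is now a ring methylene, and C6 is a ring carbon that bears the ester and acetylamino groups and is drawn with a defined configuration.

Gas phase, electronic energies, barriers from the complex of the two partners; the geometries come from B3LYP-D3(BJ)/def2-SVP. Counted from the separated molecules this step's barrier at B3LYP/def2-SVP is 5.3 kcal/mol: the two first bind to a complex 3.2 kcal/mol below them, and it is from that complex that the climb to the saddle point starts; so the barriers here count from it. One caution: in a basis of this size each partner borrows the other's basis functions once the two are close, which lowers the complex and the transition state by a few kcal/mol against the separated molecules (basis-set superposition). This step's barrier is 8.5 kcal/mol at B3LYP/def2-SVP and 7.7 kcal/mol at B3LYP-D3(BJ)/def2-SVP: it moves by -0.8 kcal/mol. The class's own record, 285 steps computed alike: a median move of -2.2 kcal/mol, eight of ten from -3.2 kcal/mol to -1.2 kcal/mol: this step lies over the upper end of that span. Add the class's median to a barrier at B3LYP/def2-SVP: in eight of ten or more of these steps the sum lay within 1.0 kcal/mol of the barrier at B3LYP-D3(BJ)/def2-SVP; on a next step of the class allow for as much. For this step the sum did not come within the allowance: 6.3 kcal/mol, 1.4 kcal/mol from its barrier at B3LYP-D3(BJ)/def2-SVP; without the median added the miss is 0.8 kcal/mol; this step is itself among the 285 steps counted.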